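`C[N-:8][N+:7]#[C:4]C(F)(F)F.CC(=O)N[CH:3]=[CH2:9]`

The bonds to be made, C4-C9 and N8-C3, can be read from the reaction as drawn: `C[N-:8][N+:7]#[C:4]C(F)(F)F.CC(=O)N[CH:3]=[CH2:9]>>CC(=O)N[C@@H:3]1[N:8](C)[N:7]=[C:4](C(F)(F)F)[CH2:9]1`. As drawn, from left to right, this step is a 1,3-dipolar cycloaddition of a nitrile imine to an alkene. On the left stands `C[N-:8][N+:7]#[C:4]C(F)(F)F`, a chain of C4, N7 and N8 with a triple bond between C4 and N7, a positive formal charge on N7 and a negative formal charge on N8. A trifluoromethyl group sits on C4, and a methyl group sits on N8. Its partner `[CH2:9]=[CH:3]NC(C)=O` is an alkene with a double bond between C3 and C9: C3 carries one hydrogen and the nitrogen of an acetyl amide, and C9 is a methylene end. On the right stands `CC(=O)N[C@H:3]1[CH2:9][C:4](C(F)(F)F)=[N:7][N:8]1C`, a neutral five-membered ring with the atom sequence C3, N8, N7, C4, C9. What is gone on this side is one bond from each of two multiple bonds: C4-N7 drops to a double bond, and C9-C3 drops to a single bond. The formal charges on N7 and N8 are gone as well. N8 is bonded to its methyl group, N7 and C3. C3 is a stereocentre, drawn with one configuration, and it bears hydrogen, the amide nitrogen, N8 and C9. By reaction energy is meant the difference between the separate, relaxed molecules of the two sides; all energies are electronic energies in the gas phase; one set of geometries, optimised at B3LYP-D3(BJ)/def2-SVP, serves both levels. For this step the calculation gives a reaction energy of -71.0 kcal/mol at M06-2X/def2-TZVP and of -74.6 kcal/mol at ωB97M-V/def2-TZVP: a shift of -3.6 kcal/mol. In this class, with 323 steps counted, the shift has a median of -3.4 kcal/mol, eight of ten from -4.1 kcal/mol to -2.9 kcal/mol; this step, one of those counted, lies inside that span. For a further step of this class, the reaction energy at ωB97M-V/def2-TZVP is estimated as the one at M06-2X/def2-TZVP less 3.4 kcal/mol, give or take 0.7 kcal/mol (how far the span above reaches from its median); it is the shift's spread that the margin measures: how near either level comes to the true value is another matter. For this step the rule yields -71.0 kcal/mol less 3.4 kcal/mol, that is -74.4 kcal/mol, where ωB97M-V/def2-TZVP gives -74.6 kcal/mol, a gap of 0.2 kcal/mol, inside the margin.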